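What happens to the barrier of the step `CC(=O)O[C@:8]1(C)[CH2:6][CH:3]=[N:4]1>>CC(=O)O/[C:8](C)=[N:4]/[CH:3]=[CH2:6]` when the acetoxy group on C8 gives way to a 4-cyanophenyl group, as in `C[C@@:8]1(c2ccc(C#N)cc2)[CH2:6][CH:3]=[N:4]1>>C/[C:8](c1ccc(C#N)cc1)=[N:4]\[CH:3]=[CH2:6]`?

Read the two drawings side by side. Each reactant is a ring of four atoms: C8, C6, C3 and N4. C8 carries a methyl group in both and, beside it, the group that is changed. The rest of the ring is the same in both. The changed group sits directly on a reacting atom, one that loses a bond.

What must happen in the step? C6-C8 breaks and the ring opens. C6-C3 rises to a double bond, N4-C8 rises to a double bond, and C3-N4 drops to a single bond. The open chain runs from a methylene end at C6 through C3 and N4 to C8. Does the group on C8 alter the height of the barrier, the stretch of the breaking bond at the saddle point, or the charges at its two ends?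

How high is the barrier, then? Unless something else is named, an energy here is an electronic energy at ωB97M-V/def2-TZVP on geometries from B3LYP-D3(BJ)/def2-SVP in the gas phase and a barrier is counted from the reactant at its lowest located minimum. For this pair, going from the acetoxy member to the 4-cyanophenyl member raises the barrier in electronic energy above the reactant at its lowest located minimum at ωB97M-V/def2-TZVP//B3LYP-D3(BJ)/def2-SVP in the gas phase by 3.1 kcal/mol, from 33.3 kcal/mol to 36.4 kcal/mol.

How long is the breaking bond at the saddle point? The optimised structures have a C6-C8 distance of 2.13 Å at the transition state of the acetoxy member, and a C6-C8 distance of 2.16 Å at the transition state of the 4-cyanophenyl member.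

What charge sits at each end of that bond? Here the charges are IAO charges and the bond orders are of Wiberg's kind, in the IAO basis, at B3LYP-D3(BJ)/def2-SVP. For the atom bearing the changed group, the charge on C8 at the transition state of the acetoxy member, 0.35 e, is more positive than that at the transition state of the 4-cyanophenyl member, 0.19 e. At the other end, the charge on C6 at the transition state of the acetoxy member, -0.38 e, and that at the transition state of the 4-cyanophenyl member, -0.36 e, are about the same.

Where on the path does the saddle point stand? In the calculation, the transition state is central in both members.

And where does the step end, once the chain is open? The reaction energy in electronic energy between the reactant and the product, each at its lowest located minimum at ωB97M-V/def2-TZVP//B3LYP-D3(BJ)/def2-SVP in the gas phase for the acetoxy member, -4.7 kcal/mol, and that for the 4-cyanophenyl member, -4.8 kcal/mol, are about the same.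

What do the two barriers look like at the level of the geometries? The barrier in electronic energy above the reactant at its lowest located minimum at B3LYP-D3(BJ)/def2-SVP in the gas phase for the acetoxy member, 28.8 kcal/mol, is lower than that for the 4-cyanophenyl member, 31.1 kcal/mol.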